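`COC(=O)[C:9](C)=[N+:2]=[N-:3].CC(C)C[C:8]#[CH:6]`

How does the group on C8 of a terminal alkyne bear on the barrier of its cycloaddition with a diazo ester, and which other quantity changes from member to member along with that barrier?

The position that varies is C8, and the groups tried there are isobutyl, (methoxycarbonyl)methyl, dimethoxymethyl and 4-pyridyl, in the alkynes `C#CCC(C)C`, `C#CCC(=O)OC`, `C#CC(OC)OC` and `C#Cc1ccncc1`. Each meets the same partner, `COC(=O)[C:9](C)=[N+:2]=[N-:3]`, whose C9 carries a methyl group and the ester group. The isobutyl member is drawn as `COC(=O)[C:9](C)=[N+:2]=[N-:3].CC(C)C[C:8]#[CH:6]>>COC(=O)[C@@:9]1(C)[N:2]=[N:3][C:8](CC(C)C)=[CH:6]1`.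

All four members share the same drawn changes. C9-C6 forms and N3-C8 forms, and the reacting atoms C9, N2, N3, C8 and C6 make a ring of five atoms at the transition state. As drawn, C9-N2 drops to a single bond, and the triple bond C6-C8 becomes a double bond. The varied group stands directly on the reacting atom C8, which ends up in the ring beside N3.

The groups differ in the atoms joined to C8. In the isobutyl and (methoxycarbonyl)methyl members a methylene carbon stands on C8; isobutyl continues in carbon and hydrogen alone, (methoxycarbonyl)methyl in an ester group. In the dimethoxymethyl member the carbon on C8 carries two oxygen atoms and one hydrogen. In the 4-pyridyl member C8 is joined directly to a carbon of a six-membered ring, with the ring nitrogen opposite that carbon.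

How high is the climb to the transition state? Unless the sentence names something else, read every energy as electronic energy at ωB97M-V/def2-TZVP on geometries from B3LYP-D3(BJ)/def2-SVP in the gas phase and every barrier as measured from the separated molecules. The barrier in electronic energy above the separated molecules at ωB97M-V/def2-TZVP//B3LYP-D3(BJ)/def2-SVP in the gas phase for the isobutyl member, 17.3 kcal/mol, and that for the (methoxycarbonyl)methyl member, 16.4 kcal/mol, are about the same. Of the other two members, the barrier in electronic energy above the separated molecules at ωB97M-V/def2-TZVP//B3LYP-D3(BJ)/def2-SVP in the gas phase for the dimethoxymethyl member, 15.5 kcal/mol, and that for the 4-pyridyl member, 16.0 kcal/mol, are about the same. The series covers a range of 1.8 kcal/mol between the lowest and the highest value of the barrier in electronic energy above the separated molecules at ωB97M-V/def2-TZVP//B3LYP-D3(BJ)/def2-SVP in the gas phase in the series.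

Does the reaction energy change along with the barrier? In rising order of the reaction energy in electronic energy between the separate, relaxed molecules of the two sides at ωB97M-V/def2-TZVP//B3LYP-D3(BJ)/def2-SVP in the gas phase: the (methoxycarbonyl)methyl member, -52.0 kcal/mol; the dimethoxymethyl member, -50.7 kcal/mol, and the isobutyl member, -50.2 kcal/mol, and the 4-pyridyl member, -50.0 kcal/mol, about the same.

The next quantities belong to the transition state itself, and by bond order is meant the Wiberg bond order in the IAO basis, by charge the IAO charge, at B3LYP-D3(BJ)/def2-SVP. The transition state is early in all four members. How long are the two new bonds at that point? Taking the new bond at the carbon that carries hydrogen, in rising order of the length of C9-C6 at the transition state: the 4-pyridyl member, 2.12 Å; the isobutyl member, 2.20 Å, and the (methoxycarbonyl)methyl member, 2.21 Å, and the dimethoxymethyl member, 2.21 Å, about the same. Taking the new bond at the carbon that carries the varied group, in rising order of the length of N3-C8 at the transition state: the dimethoxymethyl member, 2.26 Å, and the (methoxycarbonyl)methyl member, 2.28 Å, and the isobutyl member, 2.29 Å, about the same; the 4-pyridyl member, 2.40 Å.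

The remaining quantity is the charge on C6, the alkyne carbon that carries hydrogen. The calculation sets a charge of -0.25 e on C6 at the transition state of the isobutyl member beside a charge of -0.24 e on C6 at the transition state of the (methoxycarbonyl)methyl member. Next to these stand a charge of -0.23 e on C6 at the transition state of the dimethoxymethyl member and a charge of -0.22 e on C6 at the transition state of the 4-pyridyl member.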